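A: The bonds to make and break are read off `Clc1cccc(/[CH:2]=[CH:5]/[CH2:8][O:1][C:6]#[N:4])c1>>Clc1cccc([C@@H:2]([N:4]=[C:6]=[O:1])[CH:5]=[CH2:8])c1`: N4-C2 forms and O1-C8 breaks.

B: Where do those two bonds sit in the chain?

A: On the left, a chain runs from the aryl ring through C2, C5 and C8 to O1, and then on to C6 and N4. C2 and C5 share the double bond, drawn trans. C8 is a methylene group, O1 joins C8 to the cyano carbon C6, and N4 is the terminal nitrogen.

B: So N4 ends up on C2, the carbon that bears the aryl ring, while O1 leaves C8. What happens to the other bonds in the chain?

A: C5-C2 drops to a single bond and C8-C5 rises to a double bond. The alkene on the right therefore lies between C5 and C8, and C8 is a terminal methylene group.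

B: And at the cyanate end?

A: C6-O1 rises to a double bond, and N4-C6, drawn triple on the left, is drawn double on the right. The group on the right is an isocyanate, attached to carbon through N4, with C6 between N4 and O1 and with O1 terminal.

B: Does the chlorine take part?

A: The aryl ring and its chlorine, meta to the side chain, stand on none of the changing bonds. C2 is the atom that changes its character: on the right it carries hydrogen, the aryl ring, N4 and C5, four different groups, and the product is drawn as one stereoisomer.

B: How do all six bond changes come together in one step?

A: At the saddle point the reacting atoms form a ring of six atoms: N4, C6, O1, C8, C5 and C2, in that sequence around the ring.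

B: How high is that saddle point?

A: No structure was relaxed in a solvent: each number there rests on single points at the gas-phase geometries and is set against the gas phase; energies are electronic, at B3LYP-D3(BJ)/def2-SVP, the barrier counted from the minimum at the reactant end of the path; 0.5 kcal/mol or less counts as about the same. The calculation gives the step a barrier of 13.3 kcal/mol in the gas phase.

B: In acetonitrile the conductor-like model lowers the barrier by 1.7 kcal/mol and SMD lowers it by 2.0 kcal/mol.

A: In toluene the conductor-like model lowers the barrier by 0.8 kcal/mol and SMD lowers it by 0.9 kcal/mol.

B: In the conductor-like model the barrier comes out 0.9 kcal/mol lower in acetonitrile than in toluene.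

A: Charges are IAO charges. The labelled atoms as drawn are N4, C6 and O1 of the cyanate group and C2, C5 and C8 of the side chain, and at them N4-C2 forms, O1-C8 breaks, C6-O1 rises to a double bond, C8-C5 rises to a double bond, N4-C6 goes from triple to double, and C5-C2 drops to a single bond. Signs aside, the labelled atoms bear 0.23 e more charge at the transition state than at the reactant end of the path. In every 100 steps computed alike whose labelled atoms bear over 0.10 e more charge, signs aside, at the transition state, acetonitrile in the conductor-like model lowers the barrier in 64, raises it in 16 and leaves it about the same in 20: this step belongs to the 64 with the lower barrier; in SMD acetonitrile lowers this step's barrier.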